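Start with the reaction as drawn: `C[N:2]=[C:4]=NCC#N.[O:8]=[CH:1][OH:6]>>C[NH:2]/[C:4](=N/CC#N)[O:8][CH:1]=[O:6]`. C4 is the central carbon of the carbodiimide, double-bonded to N2 and to a second nitrogen. N2 carries a methyl group, and the second nitrogen carries a methylene that bears the cyano group. In the acid, C1 carries one hydrogen, a doubly bonded O8 and O6, and O6 carries H6. Compare the two ends. The bonds N2-H6 and C4-O8 form, and O6-H6 breaks. C1-O6 rises to a double bond, while O8-C1 and N2-C4 each drop to a single bond. The step drawn here, read from left to right, is an addition of a carboxylic acid to a carbodiimide over a ring of six, giving the O-acylisourea.

What has to be known before anyone quotes a barrier for this step? Which kind of energy is meant? From which starting point is the count made? How high is the saddle point above that start? To fix the terms, unless the sentence names something else, read every energy as electronic energy at ωB97M-V/def2-TZVP on geometries from B3LYP-D3(BJ)/def2-SVP in the gas phase and every barrier as measured from the separated molecules. The climb to the saddle point is a 7.9 kcal/mol barrier at ωB97M-V/def2-TZVP//B3LYP-D3(BJ)/def2-SVP in the gas phase, in electronic energy, above the separated molecules.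

Is bare electronic energy enough? It leaves vibration out. Zero-point energy is the vibrational energy that remains in a molecule's lowest vibrational state. Once it is included, the saddle point has a 7.2 kcal/mol barrier at ωB97M-V/def2-TZVP//B3LYP-D3(BJ)/def2-SVP in the gas phase, in electronic energy with zero-point energy, above the separated molecules. Enthalpy comes next, and the calculation has a 6.5 kcal/mol barrier at ωB97M-V/def2-TZVP//B3LYP-D3(BJ)/def2-SVP in the gas phase, in enthalpy, above the separated molecules.

What about free energy? The harmonic treatment yields a 19.2 kcal/mol barrier at ωB97M-V/def2-TZVP//B3LYP-D3(BJ)/def2-SVP in the gas phase, in free energy (harmonic, 1 atm), above the separated molecules. And the low modes, which a sceptic has to ask about separately? Their treatment brings a 19.7 kcal/mol barrier at ωB97M-V/def2-TZVP//B3LYP-D3(BJ)/def2-SVP in the gas phase, in free energy (low modes after Grimme, 1 atm), above the separated molecules. The standard state also has to be named. A change of standard state leads to a 17.3 kcal/mol barrier at ωB97M-V/def2-TZVP//B3LYP-D3(BJ)/def2-SVP in the gas phase, in free energy (harmonic, 1 M), above the separated molecules. The same change on the low-mode treatment leads to a 17.8 kcal/mol barrier at ωB97M-V/def2-TZVP//B3LYP-D3(BJ)/def2-SVP in the gas phase, in free energy (low modes after Grimme, 1 M), above the separated molecules.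

Each of those counts from the separated molecules. Where else can the count begin? The two partners also form a complex, and the path can be counted from it. Counted from there, the climb is an 18.6 kcal/mol barrier at ωB97M-V/def2-TZVP//B3LYP-D3(BJ)/def2-SVP in the gas phase, in electronic energy, above the complex of the two partners. The free-energy count from that complex comes to a 17.7 kcal/mol barrier at ωB97M-V/def2-TZVP//B3LYP-D3(BJ)/def2-SVP in the gas phase, in free energy (harmonic, 1 M), above the complex of the two partners.

How far apart do the two zeros lie? Counted from the complex of the two partners the barrier in electronic energy at B3LYP-D3(BJ)/def2-SVP in the gas phase is 14.5 kcal/mol higher than counted from the separated molecules. The depth of the complex is no sharp number here: in a double-zeta basis close partners borrow each other's basis functions, and that lowers both the complex and the transition state by a few kcal/mol against the separated molecules.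

Where does the step lead? The step has a reaction energy of -8.4 kcal/mol at B3LYP-D3(BJ)/def2-SVP in the gas phase, in electronic energy, between the minima at the two ends of the path. The path ends with a reaction energy of -10.2 kcal/mol at ωB97M-V/def2-TZVP//B3LYP-D3(BJ)/def2-SVP in the gas phase, in electronic energy, between the minima at the two ends of the path.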